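Which bonds change between the labelled atoms in `C1COC([C:4]([CH:5]=[CH2:2])=[N+:3]=[N-:1])O1>>C1COC([C:4]2=[CH:5][CH2:2][N:1]=[N:3]2)O1`, and what does the barrier of this step come to?

C4 carries a dioxolane ring, attached through the ring carbon that stands between the two oxygens. The same carbon C4 is bonded to N3 of the diazo group and to C5 of the vinyl group, and it bears no hydrogen. As drawn, from left to right, this step is a 1,5-electrocyclisation of a vinyldiazo compound to a 3H-pyrazole.

The atoms that take part form one open chain in the reactant, running N1, N3, C4, C5, C2. N1 is the terminal nitrogen of the diazo group and carries the formal negative charge. N3 is the inner nitrogen, bonded to both N1 and C4, and carries the formal positive charge. At the other end of the chain, C2 is the methylene end of the vinyl group, joined by a double bond to C5, which bears one hydrogen. C5-C4 is drawn as a single bond in the reactant. The two ends of the chain, N1 and C2, are unbonded there. The dioxolane ring hangs off the chain at C4, and none of its bonds changes.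

One bond forms in this step: C2-N1 closes the chain. C2-C5 and C4-N3 each drop to a single bond, and C5-C4 rises to a double bond. N3-N1 is drawn as a double bond on both sides of the arrow. The product holds a new five-membered ring with no formal charges in it, in which C2 is now a methylene group between N1 and C5, and C4 still bears the dioxolane ring.

B3LYP-D3(BJ)/def2-SVP, gas phase, for energies, geometries and harmonic frequencies alike; in this class one molecule passes through the saddle point, and both barriers count from the reactant at its lowest located minimum. Added here is the change in zero-point energy, the energy that a molecule's vibrations keep even at absolute zero. The barrier goes from 26.6 kcal/mol in electronic energy to 25.6 kcal/mol with zero-point energy: by -1.0 kcal/mol. Four in five of 57 counted reactions of the class show a correction from -1.2 kcal/mol to -0.8 kcal/mol, median -1.0 kcal/mol. Among these reactions a correction of -1.0 kcal/mol brought the electronic barrier to the one with zero-point energy, within a margin of 0.2 kcal/mol, in at least four cases in five. Here: 25.6 kcal/mol with the median correction, 25.6 kcal/mol by the calculation: 0.0 kcal/mol apart, inside the margin.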